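The reactant `C[N:3]1[C:2](=O)[CH2:4][C@:8]1(C)c1cc(F)cc(F)c1` carries a methyl group on N3, a carbonyl oxygen on C2, two hydrogens on C4, and on C8 both a methyl group and a phenyl ring with two fluorine atoms. Its ring has four members. The reaction as drawn is `C[N:3]1[C:2](=O)[CH2:4][C@:8]1(C)c1cc(F)cc(F)c1>>C[N:3]=[C:2]=O.C[C:8](c1cc(F)cc(F)c1)=[CH2:4]`. Read from the labels, two bonds break, C4-C2 and C8-N3, while C4-C8 rises to a double bond and N3-C2 rises to a double bond. The step drawn here, read from left to right, is a [2+2] cycloreversion of a beta-lactam to an alkene and an isocyanate.

How high is the saddle point between these structures? Once a height is wanted, which height is meant: the one in bare electronic energy, or one of the thermal quantities built on it? And from which zero is it counted? One and the same saddle point can carry several correct numbers, and each has to be named for what it is.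

Unless something else is named, barriers are counted from the reactant at its lowest located minimum and given in electronic energy, in the gas phase, at ωB97M-V/def2-TZVP//B3LYP-D3(BJ)/def2-SVP. On that footing the calculation arrives at a barrier that comes to 53.0 kcal/mol in electronic energy above the reactant at its lowest located minimum at ωB97M-V/def2-TZVP//B3LYP-D3(BJ)/def2-SVP in the gas phase. The first correction to the bare electronic energy brings in the zero-point energy, which yields a barrier that comes to 50.6 kcal/mol in electronic energy with zero-point energy above the reactant at its lowest located minimum at ωB97M-V/def2-TZVP//B3LYP-D3(BJ)/def2-SVP in the gas phase. Thermal terms then lead to a barrier that comes to 50.7 kcal/mol in enthalpy above the reactant at its lowest located minimum at ωB97M-V/def2-TZVP//B3LYP-D3(BJ)/def2-SVP in the gas phase. The free energy comes next, and its harmonic treatment gives a barrier that comes to 50.8 kcal/mol in free energy (harmonic, 1 atm) above the reactant at its lowest located minimum at ωB97M-V/def2-TZVP//B3LYP-D3(BJ)/def2-SVP in the gas phase. Going from electronic energy to free energy (harmonic, 1 atm) at B3LYP-D3(BJ)/def2-SVP in the gas phase lowers the barrier, counted from the reactant at its lowest located minimum, by 2.2 kcal/mol. The low modes can be handled in a second way, and the treatment after Grimme leads to a barrier that comes to 50.5 kcal/mol in free energy (low modes after Grimme, 1 atm) above the reactant at its lowest located minimum at ωB97M-V/def2-TZVP//B3LYP-D3(BJ)/def2-SVP in the gas phase. Going from electronic energy to free energy (low modes after Grimme, 1 atm) at B3LYP-D3(BJ)/def2-SVP in the gas phase lowers the barrier, counted from the reactant at its lowest located minimum, by 2.5 kcal/mol.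

One choice remains inside the free energy. The standard state of a free energy is the reference concentration or pressure at which every species is taken to stand. On the harmonic treatment, the other standard state gives a barrier that comes to 50.8 kcal/mol in free energy (harmonic, 1 M) above the reactant at its lowest located minimum at ωB97M-V/def2-TZVP//B3LYP-D3(BJ)/def2-SVP in the gas phase. The treatment after Grimme, on that same standard state, arrives at a barrier that comes to 50.5 kcal/mol in free energy (low modes after Grimme, 1 M) above the reactant at its lowest located minimum at ωB97M-V/def2-TZVP//B3LYP-D3(BJ)/def2-SVP in the gas phase.

There remains the zero of the count. One molecule stands on the left of the arrow, so the count starts from that molecule alone. The end of the path offers a starting point of its own, and from it the calculation reports a barrier that comes to 53.0 kcal/mol in electronic energy above the minimum at the reactant end of the path at ωB97M-V/def2-TZVP//B3LYP-D3(BJ)/def2-SVP in the gas phase.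

Where does the step lead? The arrow ends at the isocyanate `CN=C=O` and the alkene `C=C(C)c1cc(F)cc(F)c1`. The path shows a reaction energy of 10.6 kcal/mol in electronic energy between the minima at the two ends of the path at B3LYP-D3(BJ)/def2-SVP in the gas phase. The step has a reaction energy of 13.3 kcal/mol in electronic energy between the minima at the two ends of the path at ωB97M-V/def2-TZVP//B3LYP-D3(BJ)/def2-SVP in the gas phase.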